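`C=[C:3](C)/[N:5]=[C:4](/OC)[NH2:7]`

Student: If I swap the methyl group on C4 for a methoxy group, what happens to the barrier of this fragmentation, and what does each transition state look like?

Tutor: Read the drawn structures before anything else. The methoxy member is `C=[C:3](C)/[N:5]=[C:4](/OC)[NH2:7]>>CO[C:4]#[N:5].C=[C:3](C)[NH2:7]`, and the methyl member is `C=[C:3](C)/[N:5]=[C:4](/C)[NH2:7]>>C[C:4]#[N:5].C=[C:3](C)[NH2:7]`. In both reactants C4 carries the amino nitrogen N7 and is doubly bonded to N5, and N5 is bonded to C3, which carries a methyl group and a terminal methylene end. Between reactant and products, C3-N7 forms, C3-N5 breaks and C4-N7 breaks. The reacting atoms C3, N5, C4 and N7 form a ring of four atoms at the transition state. The group that varies sits directly on C4, an atom that gives up its bond to N7.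

From the structures alone, the forecaster reasoned that C4 would be short of electrons at the saddle point while N7 departs. It reasoned that the lone pairs of the methoxy oxygen could feed that carbon, and that a methyl group would offer weaker help. The forecaster thought that the methoxy group would also stabilise the reactant, and that this should cancel part of the help. It therefore expected the methoxy member to have the lower barrier, with a gap that would stay moderate.

For what comes next, energies are given in electronic energy at B3LYP-D3/TZVP in the gas phase, unless something else is named, and a barrier is counted from the reactant as the data set optimised it on its own. The energies are the RGD1 data set's own, at B3LYP-D3/TZVP; the set assigned each saddle point to its reaction with a trained classifier and reports no path followed from any of them at a DFT level; bond orders and charges are ours, at B3LYP-D3(BJ)/def2-SVP on the data set's geometries. On which member comes out where: the blind forecast that the methoxy member would have the lower barrier does not hold: the barrier in electronic energy at B3LYP-D3/TZVP in the gas phase (above the reactant as the data set optimised it on its own) for the methoxy member, 85.9 kcal/mol, is higher than that for the methyl member, 82.6 kcal/mol. The pair compares like this: the barrier in electronic energy at B3LYP-D3/TZVP in the gas phase (above the reactant as the data set optimised it on its own) of the methoxy member lies 3.3 kcal/mol above that of the methyl member. As to the size of the gap, the blind forecast of 3.0 kcal/mol for the gap by which the methoxy member would lie below the other, both barriers taken in electronic energy at B3LYP-D3/TZVP in the gas phase (above the reactant as the data set optimised it on its own), came out 6.3 kcal/mol too large.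

Now set the two saddle points side by side, one bond at a time. The group stands on C4. The bond to ask about next is C4-N7, and the optimised structures say that C4-N7 at the transition state of the methoxy member, 1.47 Å, is shorter than that bond at the transition state of the methyl member, 1.51 Å. For the new bond to the same nitrogen, C3-N7 at the transition state of the methoxy member, 1.73 Å, is longer than that bond at the transition state of the methyl member, 1.69 Å. For the remaining ring bond, N5-C3 at the transition state of the methoxy member, 1.91 Å, is longer than C3-N5 at the transition state of the methyl member, 1.86 Å.

How far has each bond come? A word on definitions is needed here: bond orders are Wiberg bond orders in the IAO basis and charges are IAO charges, at B3LYP-D3(BJ)/def2-SVP on the data set's geometries. Within the methoxy member, C3-N7 is further along than C4-N7 at the transition state of the methoxy member, and at the transition state of the methoxy member, N5-C3 and C3-N7 are about equally far along. Within the methyl member, C3-N7 is further along than C4-N7 at the transition state of the methyl member. Overall, the transition state is central in both members.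

The products differ as well, a cyanate ester against a simple nitrile, and the reaction energy in electronic energy at B3LYP-D3/TZVP in the gas phase (between the molecules of the two sides, each as the data set optimised it on its own) for the methoxy member, 30.0 kcal/mol, is higher than that for the methyl member, 10.0 kcal/mol.

Then the charges on the ring atoms. In the calculation, the two members are about the same in the charge on C3 and the charge on N7, all at the transition state. On the substituted carbon, the charge on C4 at the transition state of the methoxy member, 0.35 e, is more positive than that at the transition state of the methyl member, 0.19 e. On its neighbour in the ring, the charge on N5 at the transition state of the methoxy member, -0.47 e, is more negative than that at the transition state of the methyl member, -0.38 e. Which charge on N5 goes along with the lower barrier here?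

In this pair the lower barrier in electronic energy at B3LYP-D3/TZVP in the gas phase goes with the less negative charge on N5 at the transition state.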